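In `CC(C)C[C:1](=[CH2:9])[CH2:5][O:7][C:4](C)=[S:8]>>CC(C)C[C:1]([CH2:9][S:8][C:4](C)=[O:7])=[CH2:5]`, C4 carries a methyl group, a double bond to sulfur S8 and a single bond to oxygen O7, while C1 carries an isobutyl group, the methylene carbon C5 bonded to O7, and the terminal methylene carbon C9 through its double bond. As drawn, from left to right, this step is a [3,3] rearrangement of an O-allylic thiono compound to the S-allylic thiolo compound, drawn as one step. The left-hand molecule is a thiono ester of acetic acid, with its unsaturated chain on oxygen. The right-hand molecule is the thiol ester, with that chain on sulfur and with oxygen as the doubly bonded atom at C4. The new bond on the product side is S8-C9, between the sulfur and the terminal carbon of the reactant's alkene. The bond that is gone is O7-C5. C4-O7 rises to a double bond, and S8-C4 drops to a single bond. C5-C1 rises to a double bond, and C1-C9 drops to a single bond. In the three-carbon unit C5, C1 and C9, the isobutyl group stands on the middle carbon, and each end carbon carries two hydrogens. One set of geometries, optimised at B3LYP-D3(BJ)/def2-SVP, serves both levels; all energies are electronic energies in the gas phase; a reaction energy is the difference between the reactant and the product, each at its lowest located minimum. This step's reaction energy reads -11.6 kcal/mol at B3LYP-D3(BJ)/def2-SVP and -13.6 kcal/mol at B3LYP-D3(BJ)/def2-TZVP: a shift of -2.0 kcal/mol. Among the 367 steps counted for this class, the same change of level shifts the reaction energy by -2.3 kcal/mol in the median, by -2.7 kcal/mol to -1.8 kcal/mol in eight of ten; among those counted, this step lies inside that span. As to a further step of the class, the class's rule gives that step's reaction energy at B3LYP-D3(BJ)/def2-TZVP as the one at B3LYP-D3(BJ)/def2-SVP less 2.3 kcal/mol, usually to within 0.5 kcal/mol, that span's farthest reach from its median; that margin is on the change of level alone. This step by the rule: -11.6 kcal/mol less 2.3 kcal/mol comes to -13.9 kcal/mol, where B3LYP-D3(BJ)/def2-TZVP gives -13.6 kcal/mol; the difference, 0.3 kcal/mol, is inside the margin; without the median shift the two values lie 2.0 kcal/mol apart.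

How often such an estimate holds was counted on some computed cases of the class; for further cases it may hold less often.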